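For the step `Br[C:1]#[N+:3][O-:7].CCS(=O)(=O)[C:9]#[N:4]>>CCS(=O)(=O)[c:9]1[o:7][n:3][c:1](Br)[n:4]1`, which bonds change between which atoms, and what does its barrier come to?

At the saddle point the reacting atoms C1, N3, O7, C9 and N4 form a ring of five atoms, and every bond that changes in the step lies in that ring.

As drawn, from left to right, this step is a 1,3-dipolar cycloaddition of a nitrile oxide to a nitrile.

The nitrile oxide is `[O-:7][N+:3]#[C:1]Br`. Its C1 carries a bromine atom and a triple bond to N3. N3 bears a formal positive charge and a single bond to O7, and O7 bears a formal negative charge. C1 and O7 are the two ends of this three-atom chain, and each of them takes up a new bond.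

The nitrile is `CCS(=O)(=O)[C:9]#[N:4]`. Its C9 is joined to N4 by a triple bond, and N4 carries nothing else. The other substituent on C9 is an ethylsulfonyl group, attached through sulfur; that sulfur also carries two doubly bonded oxygen atoms and an ethyl group. The carbon-bromine bond and the carbon-sulfur bond stand unchanged on both sides of the reaction as drawn.

The drawn product pairs the ends of the nitrile oxide with the cyano group in one way. C1-N4 forms, a new bond from the carbon that bears bromine to the nitrogen of the nitrile. O7-C9 forms, a new bond from the oxygen to the carbon that bears sulfur. Written with alternating bonds, the product also has two changed bonds: C1-N3 drops from a triple to a double bond, and N4-C9 drops from a triple to a double bond.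

New in `CCS(=O)(=O)[c:9]1[n:4][c:1](Br)[n:3][o:7]1` is a five-membered ring of two carbons, two nitrogens and one oxygen, with no formal charge on N3 or O7, the bromine on C1 and the ethylsulfonyl group on C9.

B3LYP-D3(BJ)/def2-SVP for energies, geometries and harmonic frequencies alike, ideal gases at 298.15 K and 1 atm each; in this class two molecules meet at the saddle point, and barriers count from the separated molecules.

Added here are the changes in zero-point energy and thermal enthalpy and the entropy term, which is minus the temperature times the change in entropy.

A correction of +12.8 kcal/mol leads from 4.2 kcal/mol in electronic energy to 17.0 kcal/mol in free energy.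

By itself the entropy term is +12.8 kcal/mol: two molecules that moved freely are one unit at the saddle point, and that motion is now vibration.

56 reactions counted for the class: a median correction of +12.7 kcal/mol, four in five between +11.7 kcal/mol and +13.6 kcal/mol; here it lies inside that range.

A margin of 1.0 kcal/mol around the electronic barrier plus 12.7 kcal/mol took in at least four in five of these reactions: keep it for a further reaction.

4.2 kcal/mol plus 12.7 kcal/mol makes 16.9 kcal/mol; computed: 17.0 kcal/mol; the gap, 0.1 kcal/mol, lies inside the margin.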